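I start with what the forecaster could see. It had the structures, the bonds that change, the level and the medium. It had no number from the calculation. I lay out what it looked at: `CC(C)C[N@H+:8](C)[BH3-:3].[CH2:6]=[O:7]>>CC(C)C[N:8](C)[BH2:3].[CH3:6][OH:7]`.

As drawn, from left to right, this step is a transfer of two hydrogens from an amine borane to a carbonyl group.

Partner A is `[BH3-:3][N@@H+:8](C)CC(C)C`, which bears H8, B3, H3 and N8, and partner B is `[CH2:6]=[O:7]`, which bears C6 and O7.

I read the drawing atom by atom. N8 carries H8, a methyl group, an isobutyl group and B3. B3 carries H3 and two further hydrogens. N8 has a formal plus charge and B3 a formal minus charge. Both vanish on the right-hand side. Two bonds form: H8-O7 and H3-C6. Two break: H8-N8 and B3-H3. C6-O7 drops to a single bond. H8 ends on O7, and H3 ends on C6. Both hydrogens leave partner A and land on partner B.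

Now I retell the forecaster's reasoning. The forecaster reasoned that B3-H3 and H8-N8 were already polarized in the right sense. The forecaster argued that the two alkyl groups on N8 would push electron density through nitrogen onto boron. That should make B3-H3 more hydridic and ease the delivery of H3 to C6. The forecaster reasoned that the same groups would make H8-N8 less acidic. It expected B3-H3 to be substantially stretched at the transition state. It expected H8 to stay mostly bound to N8, with H8-O7 still long. The forecaster thought that breaking B3-H3 and forcing a proton onto a weakly basic oxygen would cost energy. It expected the new carbon-hydrogen and oxygen-hydrogen bonds to offset part of that cost. It guessed a figure for the barrier above the complex of the two partners. The forecaster reasoned that the step would be strongly exothermic yet would need two bonds well developed. It concluded that the transition state would be central.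

I turn to the calculation and take one item at a time. The path has a single stage. I begin with the bond that holds H3. The optimised structure has B3-H3 at 1.22 Å at the reactant end of the path. Next comes B3-H3 at 1.40 Å at the transition state. The forecast of 1.40 Å for B3-H3 is exactly the calculated value and counts as a hit.

Now the other hydrogen. H8 ends on O7. There the calculation shows H8-O7 at 0.97 Å at the product end of the path. Stepping back along the path, I reach H8-O7 at 1.38 Å at the transition state. The forecast of 1.45 Å for H8-O7 is 0.07 Å longer than the calculated value and counts as a hit.

Two bonds remain. I note H8-N8 at 1.03 Å at the reactant end of the path and then H8-N8 at 1.14 Å at the transition state. Beside it I put H3-C6 at 1.34 Å and H3-C6 at 1.11 Å at the product end of the path.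

How far has each bond come? Bond orders are Wiberg bond orders in the IAO basis and charges are IAO charges, at B3LYP-D3(BJ)/def2-SVP. The calculation records a bond order of 1.36 for C6-O7 at the transition state and a bond order of 0.91 for B3-N8. On the hydrogen that travels from boron to carbon, B3-H3 has covered 52% of the way to its product bond order, and H3-C6 has covered 50% of the way to its product bond order. On the hydrogen that travels from nitrogen to oxygen, H8-N8 has covered 28% of the way to its product bond order, and H8-O7 has covered 29% of the way to its product bond order. The four forming and breaking bonds have made 40% of their change in bond order on average. The blind forecast that the transition state would be central does not hold: the saddle point is early.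

Where does the charge go? Partner A has given up 0.31 e of charge at the transition state, and partner B has taken up 0.31 e of charge at the transition state. I check the oxygen atom and read O7 with a charge of -0.36 e at the reactant end of the path, and then O7 with a charge of -0.55 e at the transition state. Boron gives B3 with a charge of -0.36 e at the reactant end of the path and B3 with a charge of -0.15 e at the transition state.

The frontier orbitals come next. I set the HOMO of partner A at -7.2 eV at B3LYP-D3(BJ)/def2-SVP beside the LUMO of partner B at -1.3 eV at B3LYP-D3(BJ)/def2-SVP. The gap from the HOMO of partner B to the LUMO of partner A at B3LYP-D3(BJ)/def2-SVP, 8.1 eV, is larger than the gap from the HOMO of partner A to the LUMO of partner B at B3LYP-D3(BJ)/def2-SVP, 6.0 eV.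

Now I need energies. Unless something else is named, an energy here is an electronic energy at ωB97M-V/def2-TZVP on geometries from B3LYP-D3(BJ)/def2-SVP in the gas phase and a barrier is counted from the complex of the two partners.

What does it cost to bend the two partners into shape? The electronic distortion energy of partner A at B3LYP-D3(BJ)/def2-SVP in the gas phase, 21.1 kcal/mol, is larger than that of partner B, 14.5 kcal/mol. Set against that stands an electronic interaction energy of -38.7 kcal/mol between the two distorted partners at the transition state at B3LYP-D3(BJ)/def2-SVP in the gas phase.

For the whole step I have a reaction energy that comes to -19.3 kcal/mol between the minima at the two ends of the path, in electronic energy at ωB97M-V/def2-TZVP//B3LYP-D3(BJ)/def2-SVP in the gas phase.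

One question is left: how high is the barrier? One set of structures, the saddle point and the minima on both sides as optimised at B3LYP-D3(BJ)/def2-SVP, gives a barrier in electronic energy above the complex of the two partners in the gas phase of 8.4 kcal/mol at B3LYP-D3(BJ)/def2-SVP, 12.1 kcal/mol at B3LYP/6-31G(d), 11.9 kcal/mol at M06-2X/6-311+G(d,p), 13.0 kcal/mol at M06-2X/6-31G(d) and 13.8 kcal/mol at ωB97M-V/def2-TZVP. The blind forecast of 23.0 kcal/mol for the barrier in electronic energy above the complex of the two partners at ωB97M-V/def2-TZVP//B3LYP-D3(BJ)/def2-SVP in the gas phase lies 9.2 kcal/mol over the calculated value.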